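On the board we have `C[Si](C)(C)C[C@@H:1]1[CH2:3][O:6][C:9]1=O`, and we start with what sits where. The ring has four atoms: C1, C3, O6 and C9. C9 carries the carbonyl oxygen and is bonded to O6 and to C1. C3 is a plain methylene between C1 and O6. C1 bears one hydrogen and the trimethylsilylmethyl group, which places the silicon one carbon away from the ring.

Now the bonds. Two bonds break, C1-C3 and O6-C9, and they lie opposite each other in the ring. C1-C9 rises to a double bond. C3-O6 rises to a double bond as well. One molecule goes in and two come out, `C[Si](C)(C)C[CH:1]=[C:9]=O` and `[CH2:3]=[O:6]`.

What should we make of that from the drawing alone? We would expect a cycloreversion, the reverse of a ketene adding to a carbonyl group. The forecaster reasoned that the whole change would run through one transition state with no intermediate. The forecaster reasoned that the two breaking bonds would differ from each other. O6 should keep some bonding to C9 while it builds its new carbonyl to C3, since its lone pair was thought to be conjugated into the carbonyl already. The forecaster expected the plain C1-C3 bond to stretch first, with O6-C9 lingering. Silicon on the neighbouring carbon should ease the flattening at C1, and the forecaster expected this to lower the barrier somewhat compared with an unsubstituted ring. The step was thought to be strongly uphill in electronic energy, so the forecaster expected a late transition state with both ring bonds largely broken.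

Let us walk along the path and keep our eyes on two lengths and two bond orders. Unless something else is named, an energy here is an electronic energy at B3LYP-D3(BJ)/def2-SVP in the gas phase, and a barrier is counted from the minimum at the reactant end of the path. By bond order is meant the Wiberg bond order in the IAO basis.

We begin close to the reactant end and look at the two ring bonds there: 1% into the stretch of the path in which the bonds change, the electronic energy at B3LYP-D3(BJ)/def2-SVP in the gas phase stands at 14.5 kcal/mol above the minimum at the reactant end of the path; C1-C3 is 1.59 Å long (bond order 0.95), O6-C9 is 1.38 Å long (1.00).

Where on the path is the top of the climb? The transition state lies at 70% of the stretch of the path in which the bonds change. The blind forecast that the transition state would be late holds: judged by how far the bond changes have come, the transition state is late.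

How high is that top? The calculation gives a barrier in electronic energy above the minimum at the reactant end of the path at B3LYP-D3(BJ)/def2-SVP in the gas phase that comes to 56.1 kcal/mol. Right beside it stands a barrier in electronic energy above the minimum at the reactant end of the path at ωB97M-V/def2-TZVP//B3LYP-D3(BJ)/def2-SVP in the gas phase that comes to 60.4 kcal/mol. As for the height, the blind forecast of 44.0 kcal/mol for the barrier in electronic energy above the minimum at the reactant end of the path at B3LYP-D3(BJ)/def2-SVP in the gas phase was 12.1 kcal/mol too low.

Do the two ring bonds change together or one after the other? We can follow each bond to the place where its change is half done. C1-C3 is half changed at 58% of the stretch of the path in which the bonds change. O6-C9 is half changed at 65% of that stretch. That brings us to the sequence: the blind forecast that C1-C3 would change before O6-C9 along the path has the numbers leaning in its favour: they put C1-C3 ahead, though not by enough on every measure for a firm call.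

Now we move to the far end of the stretch and look at the same two bonds once more, with the two fragments in view: 99% into the stretch of the path in which the bonds change, the electronic energy at B3LYP-D3(BJ)/def2-SVP in the gas phase stands at 46.1 kcal/mol above the minimum at the reactant end of the path; C1-C3 is 2.68 Å long (bond order 0.06), O6-C9 is 2.30 Å long (0.07).

One question remains, the shape of the whole path from end to end. The blind forecast that the path would run in one stage holds: the path has a single stage.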